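`C[C@@:8]1(c2ccncc2)[CH2:3][C:9](=O)[O:5]1`

The bonds that have to change run among the labelled atoms C3, O5, C8 and C9 of `C[C@@:8]1(c2ccncc2)[CH2:3][C:9](=O)[O:5]1>>C[C:8](c1ccncc1)=[CH2:3].O=[C:9]=[O:5]`. As drawn, from left to right, this step is a loss of carbon dioxide from a beta-lactone ([2+2] cycloreversion to an alkene).

The reactant `C[C@@:8]1(c2ccncc2)[CH2:3][C:9](=O)[O:5]1` holds a four-membered ring with one oxygen atom in it. The ring path runs from C8 to C3, on to C9, on to O5 and back to C8. C8 carries no hydrogen: beyond its two ring bonds it bears a methyl group and a pyridine ring, joined through the ring carbon para to the pyridine nitrogen, and the drawn structure marks C8 as a stereocentre. C3 is a methylene group that links C8 to C9. C9 is the carbonyl carbon of the lactone, with a doubly bonded oxygen outside the ring and O5 inside it. O5 is the ester oxygen, bonded to both C9 and C8.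

C3-C9 breaks and C8-O5 breaks, and these are the two ring bonds that are lost. The remaining two ring bonds join pairs of atoms that are already bonded in the reactant, so the drawn step links no new pair of atoms. None of the bonds of the pyridine ring or the methyl group changes as drawn.

C3-C8 rises to a double bond in the alkene `C[C:8](c1ccncc1)=[CH2:3]`, where C3 is now a terminal methylene and C8 bears the methyl group and the pyridine ring, with its stereocentre gone. O5-C9 rises to a double bond in carbon dioxide `O=[C:9]=[O:5]`, where C9 bears O5 and the former carbonyl oxygen.

Counted from the reactant at its lowest located minimum: electronic energies, gas phase, geometries from B3LYP-D3(BJ)/def2-SVP throughout. This step's barrier reads 33.8 kcal/mol at B3LYP-D3(BJ)/def2-SVP and 30.3 kcal/mol at B3LYP-D3(BJ)/def2-TZVP, a move by -3.5 kcal/mol. The class's own record, 166 steps computed alike: a median move of -3.1 kcal/mol, eight of ten from -3.9 kcal/mol to -2.3 kcal/mol: this step lies inside that span. A next step of this class computed alike: its barrier at B3LYP-D3(BJ)/def2-SVP plus the class's median, give or take 0.8 kcal/mol, is what to expect at B3LYP-D3(BJ)/def2-TZVP: it held in eight of ten or more of these steps. Held against this step: the sum, 30.7 kcal/mol, lies 0.4 kcal/mol from the barrier at B3LYP-D3(BJ)/def2-TZVP, 30.3 kcal/mol: inside the allowance. B3LYP-D3(BJ)/def2-TZVP puts this step's barrier too low: on the same geometries ωB97M-V/def2-TZVP gives 39.5 kcal/mol.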